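Right, the bonds. In `C[N:4](C)[C:6](N)(N)[CH2:8][NH2:5]>>C[N:4](C)[CH2:8][C:6](N)(N)[NH2:5]` C6-N5 forms, C8-N4 forms, C6-N4 breaks and C8-N5 breaks. So two bonds are new and two are lost. I read the left side now. C6 carries N4, the dimethylamino nitrogen, and two amino groups, and it is joined to the methylene carbon C8. C8 carries N5, an amino nitrogen. Now the right side. N4 stands on C8, and N5 stands on C6 beside the two amino groups, which stay where they are. The two carbons are joined on both sides. So the two nitrogens trade carbons. C6 has three nitrogens on it in both structures, and C8 has one. The reacting atoms form a ring of four atoms at the transition state. That gives me N4, C6, C8 and N5 to watch, and I set everything else aside.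

I fix my terms now. Unless something else is named, an energy here is an electronic energy at B3LYP-D3(BJ)/def2-SVP in the gas phase, and a barrier is counted from the minimum at the reactant end of the path. For the bonds, the bond orders are of Wiberg's kind, in the IAO basis and the charges are IAO charges.

I look at the two drawn bonds, C6-N4 and C8-N5, and at the two gaps, C6-N5 and C8-N4. 24% into the stretch of the path in which the bonds change, the electronic energy at B3LYP-D3(BJ)/def2-SVP in the gas phase stands at 39.5 kcal/mol above the minimum at the reactant end of the path; C6-N5 is 2.48 Å long (bond order 0.04), C8-N4 is 2.43 Å long (0.02), C6-N4 is 2.15 Å long (0.52), C8-N5 is 1.45 Å long (1.01).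

Do the four bonds change together or one after the other? Along the path C6-N4 changes before C8-N4. I want that pair in numbers. C6-N4 is half changed at 27% of the stretch of the path in which the bonds change, and C8-N4 is half changed at 60% of that stretch. Now the pair at C6. Along the path C6-N5 lags behind C6-N4.

Where does the transition state lie? The transition state lies at 56% of the stretch of the path in which the bonds change.

How far have the four bonds come there? The four forming and breaking bonds have made 52% of their change in bond order at the transition state, on average: by that measure (under 40% early, over 60% late) it is central; where it lies on the way, in per cent of the stretch, is another measure.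

How high is that saddle point? In the calculation, the climb comes out as an 86.6 kcal/mol barrier in electronic energy above the minimum at the reactant end of the path at B3LYP-D3(BJ)/def2-SVP in the gas phase. Right beside it stands a 95.1 kcal/mol barrier in electronic energy above the minimum at the reactant end of the path at ωB97M-V/def2-TZVP//B3LYP-D3(BJ)/def2-SVP in the gas phase.

Which of the two bonds at C8 has come further at that saddle point? At the transition state, C8-N4 is less advanced than C8-N5.

As for the profile, the path has a single stage.

I go on to the two new bonds, C6-N5 and C8-N4, and keep C6-N4 and C8-N5 beside them. 99% into the stretch of the path in which the bonds change, the electronic energy at B3LYP-D3(BJ)/def2-SVP in the gas phase stands at 20.9 kcal/mol above the minimum at the reactant end of the path; C6-N5 is 1.78 Å long (bond order 0.82), C8-N4 is 1.44 Å long (1.01), C6-N4 is 2.58 Å long (0.04), C8-N5 is 2.39 Å long (0.02).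

The point at 99% of that stretch is not the path's end: its energy stands 22.8 kcal/mol above the minimum at the product end of the path. The calculation gives a reaction energy in electronic energy between the minima at the two ends of the path at B3LYP-D3(BJ)/def2-SVP in the gas phase that comes to -1.9 kcal/mol.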